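Let us start with what the forecaster has on the board, and what is hidden from it. It sees the drawn reactant `[CH3:3]CN[C:1](=[O:5])OC` and the drawn product `CO[C@@]1(O)CCN1`, the list of bonds that change, and the method. It sees no energy, no length and no bond order.

We can read the drawings ourselves. C3 is the methyl carbon at the end of the ethyl group on nitrogen. C1 is the carbonyl carbon, which also carries the methoxy group and the nitrogen. C3-C1 forms, C3-H3 breaks, and O5-H3 forms. The product contains a ring of four atoms, and C1 in it bears a hydroxyl group and the methoxy group. The reacting atoms C3, H3, O5 and C1 form a ring of four at the saddle point.

Now the reasoning. The forecaster judged this four-centre hydrogen transfer to be geometrically awkward. It reasoned that C3 was a plain alkyl carbon whose hydrogen would have no acidity to offer. It thought that C1 would be a reluctant partner for attack, since nitrogen and the methoxy oxygen should both feed electron density into the carbonyl group. It expected the product to lie well above the reactant. The forecaster concluded that the barrier should exceed that of ordinary intramolecular hydrogen shifts. The forecaster inferred that the transition state should look like the product, so it expected an advanced carbon-carbon bond and a stretched carbon-hydrogen bond with the hydrogen near O5.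

We turn to the optimised saddle point and begin with the new carbon-carbon contact, where we find C3-C1 at 2.36 Å at the transition state. The forecast of 2.00 Å for C3-C1 was 0.36 Å too short. Next on the board is the bond to hydrogen, and the structure has C3-H3 at 1.99 Å. For this second distance, the forecast of 1.45 Å for C3-H3 was 0.54 Å too short. The hydrogen's other contact is O5-H3 at 1.00 Å.

How far has each bond come? A word on definitions: bond orders are Wiberg bond orders in the IAO basis and charges are IAO charges, at B3LYP-D3(BJ)/def2-SVP. In these terms C3-H3 stands at 87% of its change in bond order at the transition state, and O5-H3 stands at 81% of its change in bond order. For the ring closure, C3-C1 stands at 31% of its change in bond order. We also note that on average the three forming and breaking bonds stand at 67% of their change in bond order. On the position of the saddle point along the path, the blind forecast that the transition state would be late holds: the transition state is late.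

That leaves the height of the climb. Our convention: energies are given in electronic energy at M06-2X/def2-TZVP//B3LYP-D3(BJ)/def2-SVP in the gas phase, unless something else is named, and a barrier is counted from the minimum at the reactant end of the path. The calculation gives a barrier in electronic energy above the minimum at the reactant end of the path at M06-2X/def2-TZVP//B3LYP-D3(BJ)/def2-SVP in the gas phase that comes to 95.6 kcal/mol. Set against this number, the blind forecast of 85.0 kcal/mol for the barrier in electronic energy above the minimum at the reactant end of the path at M06-2X/def2-TZVP//B3LYP-D3(BJ)/def2-SVP in the gas phase was 10.6 kcal/mol too low.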